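`[CH:2]#[N+:5][NH-:9].C[C:4](C)=[CH:1]CC#N`

The ring in which the bonds change has five atoms: C2, N5 and N9 come from `[CH:2]#[N+:5][NH-:9]`, and C4 and C1 come from the second molecule, `C[C:4](C)=[CH:1]CC#N` in the cyanomethyl member and `C[C:4](C)=[CH:1][N+](=O)[O-]` in the nitro member. Written out, the two reactions are `[CH:2]#[N+:5][NH-:9].C[C:4](C)=[CH:1]CC#N>>C[C:4]1(C)[CH:2]=[N:5][NH:9][C@H:1]1CC#N` and `[CH:2]#[N+:5][NH-:9].C[C:4](C)=[CH:1][N+](=O)[O-]>>C[C:4]1(C)[CH:2]=[N:5][NH:9][C@@H:1]1[N+](=O)[O-]`. Two bonds form, C2-C4 and N9-C1, and the five atoms close into a ring that bears two methyl groups on C4.

The two reactions differ in one place, the group on C1: a cyanomethyl group in one, a nitro group in the other. C1 is itself an atom that gains a bond, so the change sits directly on a reacting atom. C4, its neighbour, gains the other new bond. A careful reader asks what has to be known before anything is claimed. Does the group on C1 touch the barrier at all? Does it reach the new bond at N9 only, or also the one at C4? How evenly do the two bonds change, and where does the step end?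

The barrier has to come first. Unless something else is named, an energy here is an electronic energy at ωB97M-V/def2-TZVP on geometries from B3LYP-D3(BJ)/def2-SVP in the gas phase and a barrier is counted from the separated molecules. Between the two members, from the cyanomethyl member to the nitro member the barrier in electronic energy above the separated molecules at ωB97M-V/def2-TZVP//B3LYP-D3(BJ)/def2-SVP in the gas phase goes down by 1.7 kcal/mol, from 9.4 kcal/mol to 7.7 kcal/mol.

Those figures describe heights; the structures at the transition state still have to be looked at. For the terms used from here on, the bond orders are of Wiberg's kind, in the IAO basis and the charges are IAO charges, at B3LYP-D3(BJ)/def2-SVP. The group stands on C1. The atom bonding to C1 is N9. What charge does N9 carry in each member? In the calculation, the charge on N9 at the transition state of the cyanomethyl member, -0.36 e, is more negative than that at the transition state of the nitro member, -0.32 e. The other new bond, C2-C4, ends on the neighbour of C1. What charge sits there? At that end, the charge on C4 at the transition state of the cyanomethyl member, 0.02 e, is more negative than that at the transition state of the nitro member, 0.06 e. How far have the two new bonds come, and what of the charges on C2 and C1? Here the two members are about the same in the mean share of their change in bond order that the two forming bonds have made, the charge on C2 and the charge on C1, all at the transition state.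

How evenly do the two bonds change? The synchronicity at the transition state of the nitro member, 0.72, is smaller than that at the transition state of the cyanomethyl member, 0.89. Where on the path does the saddle point lie? The transition state is early in both members. And where does the step end? The reaction energy in electronic energy between the separate, relaxed molecules of the two sides at ωB97M-V/def2-TZVP//B3LYP-D3(BJ)/def2-SVP in the gas phase for the cyanomethyl member, -68.4 kcal/mol, is higher than that for the nitro member, -69.6 kcal/mol.

How far does the effect hang on the method? The barrier in electronic energy above the separated molecules at B3LYP-D3(BJ)/def2-SVP in the gas phase for the nitro member, 3.9 kcal/mol, is lower than that for the cyanomethyl member, 5.4 kcal/mol.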